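Start from the drawn structures. The methyl member is `C[C:6]#[C:9][C:5](N)=[O:8]` and the cyano member is `N#C[C:6]#[C:9][C:5](N)=[O:8]`. In each, C5 carries the amino group and the oxygen O8, and C5 is joined through C9 to the alkyne carbon C6. The one group that varies sits directly on C6. In the step itself O8 moves across: C6-O8 forms and C5-O8 breaks, giving `C[C:6](=[O:8])[C:9]#[C:5]N` and `N#C[C:6](=[O:8])[C:9]#[C:5]N`. The reacting atoms C5, O8, C6 and C9 form a ring of four atoms at the transition state. The changed group therefore stands on an atom that receives a bond, two carbons away from the atom that gives the oxygen up.

What would one make of this from the structures alone? The forecaster reasoned that the amino group on C5 would do the same job in both members and would cancel out. It pictured O8 as a nucleophile attacking C6. A cyano group on C6 was expected to pull electron density away and to make that carbon a better acceptor for the incoming oxygen. The methyl group should do the opposite, in the forecaster's view. Against that, the forecaster thought the methyl ketone would be the more comfortable product, which should help the methyl member somewhat. The forecaster judged that the effect at the attacked carbon would outweigh the product effect, and it expected the cyano member to have the lower barrier by a small margin.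

A word on conventions: unless something else is named, an energy here is an electronic energy at ωB97M-V/def2-TZVP on geometries from B3LYP-D3(BJ)/def2-SVP in the gas phase, and a barrier is counted from the minimum at the reactant end of the path. On the order of the two barriers, the blind forecast that the cyano member would have the lower barrier does not hold: the barrier in electronic energy above the minimum at the reactant end of the path at ωB97M-V/def2-TZVP//B3LYP-D3(BJ)/def2-SVP in the gas phase for the methyl member, 77.3 kcal/mol, is lower than that for the cyano member, 82.1 kcal/mol. As for the size of the gap, the blind forecast of 2.0 kcal/mol for the gap by which the cyano member would lie below the other, both barriers taken in electronic energy above the minimum at the reactant end of the path at ωB97M-V/def2-TZVP//B3LYP-D3(BJ)/def2-SVP in the gas phase, came out 6.8 kcal/mol too large. Going from one member to the other, the barrier in electronic energy above the minimum at the reactant end of the path at ωB97M-V/def2-TZVP//B3LYP-D3(BJ)/def2-SVP in the gas phase of the cyano member lies 4.8 kcal/mol above that of the methyl member.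

Now the two transition states, bond by bond. The varied group sits on C6. The bond to ask about there is the new one to oxygen: C6-O8 at the transition state of the methyl member, 1.33 Å, and O8-C6 at the transition state of the cyano member, 1.33 Å, are about the same. Next comes the bond that O8 leaves: C5-O8 at the transition state of the methyl member, 1.71 Å, and that bond at the transition state of the cyano member, 1.73 Å, are about the same. Within the methyl member, C6-O8 at the transition state of the methyl member, 1.33 Å, is shorter than C5-O8, 1.71 Å.

How far have the bonds come? Here by bond order is meant the Wiberg bond order in the IAO basis, at B3LYP-D3(BJ)/def2-SVP. In the calculation, the mean share of their change in bond order that the two forming and breaking bonds have made at the transition state of the methyl member, 68%, and that at the transition state of the cyano member, 68%, are about the same, and the transition state is late in both members. How evenly do the two bonds change? The synchronicity at the transition state of the methyl member, 1.00, and that at the transition state of the cyano member, 0.99, are about the same.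

That leaves the place where the step ends: the reaction energy in electronic energy between the minima at the two ends of the path at ωB97M-V/def2-TZVP//B3LYP-D3(BJ)/def2-SVP in the gas phase for the methyl member, 16.1 kcal/mol, is lower than that for the cyano member, 18.0 kcal/mol.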